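Which bonds have to be made and broken in `C[N:6]=[C:9]=[N:4]CC#N.[O:5]=[CH:2][OH:3]>>C/[N:6]=[C:9](/[NH:4]CC#N)[O:5][CH:2]=[O:3]`? As drawn, from left to right, this step is an addition of a carboxylic acid to a carbodiimide over a ring of six, giving the O-acylisourea. The bonds to be made are N4-H3 and C9-O5, and the bond to be broken is O3-H3: H3 passes from O3 to N4. One reactant is an unsymmetrical carbodiimide, whose central carbon C9 has a double bond to each of its two nitrogens. N6 carries a methyl group. N4 carries a methylene group, and the cyano group stands on that methylene. The other reactant is formic acid: C2 bears a hydrogen of its own, the carbonyl oxygen O5 and the hydroxyl oxygen O3, and H3 sits on O3. N4-C9 drops to a single bond. O5-C2 drops to a single bond as well, and C2-O3 rises to a double bond. In the product, O5 bridges C9 and C2, and O3 is the carbonyl oxygen of a formyl group. C9 there bears N4, N6 and O5, and N4 bears the former H3, C9 and the methylene group. Each barrier stands above the separated molecules; the geometries are those optimised in the gas phase, and a solvent model enters by single-point energies on them; the level is B3LYP-D3(BJ)/def2-SVP throughout, and the kind of energy is electronic. This step's barrier stands at 5.1 kcal/mol in a conductor-like polarizable continuum model of acetonitrile and at 5.8 kcal/mol in the SMD (solvation model based on density) continuum model of acetonitrile, and the shift is +0.7 kcal/mol. Among the steps counted for the class, 69 in all, a median shift of +0.8 kcal/mol is found, and a span of +0.5 kcal/mol to +1.2 kcal/mol for eight of ten; this step is not one of the counted; it lies within that span. With a further step of the class in view, its barrier in the conductor-like model of acetonitrile plus 0.8 kcal/mol stands for the one in the SMD model of acetonitrile; the margin that goes with the estimate is 0.4 kcal/mol, the farthest that the span runs from its median; no error of a continuum model is in that margin, only the spread of the shift. Carried out on this step, the rule gives 5.1 kcal/mol plus 0.8 kcal/mol, that is 5.9 kcal/mol, while the SMD model of acetonitrile gives 5.8 kcal/mol; the gap, 0.1 kcal/mol, lies inside the margin; had nothing been added, 0.7 kcal/mol would lie between the two. For steps of this kind the more reliable ωB97M-V/def2-TZVP puts the gas-phase barrier about 6 kcal/mol higher than B3LYP-D3(BJ)/def2-SVP does.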